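Look first at what sits on the reacting atoms. In `C[N-:5][N+:9]#[C:1]c1ccc(F)cc1` the carbon C1 carries the fluorophenyl ring, N9 stands in the middle with a formal positive charge, and N5 carries a methyl group and the formal negative charge. In `N#C[C:6]#[CH:4]` C4 bears only a hydrogen, while C6 bears the cyano group. What must happen? The bonds C1-C4 and N5-C6 are new bonds, and they close the five-membered ring of `Cn1nc(-c2ccc(F)cc2)cc1C#N`, with the cyano group next to the methylated nitrogen.

How high a climb would you guess from the drawing alone? The forecaster reasoned that the three-atom partner is a high-energy, nucleophilic species and that the alkyne takes up electrons readily. It expected donation from the first into the second to keep the barrier small. The forecaster thought that C1 would be the stronger donor end and that C4 would be the better acceptor end. It also expected the aryl ring and the methyl group to get in the way only slightly. For the reaction energy, the forecaster argued that two pi bonds would be traded for two sigma bonds, that a high-energy species would be consumed, and that the new ring should be especially stable. It expected a very negative value.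

Now you need a convention before any number: barriers are counted from the separated molecules; unless something else is named they are given in electronic energy, in the gas phase, at ωB97M-V/def2-TZVP//B3LYP-D3(BJ)/def2-SVP. On that footing the saddle point shows a barrier of 2.1 kcal/mol in electronic energy above the separated molecules at ωB97M-V/def2-TZVP//B3LYP-D3(BJ)/def2-SVP in the gas phase. The blind forecast of 9.0 kcal/mol for the barrier in electronic energy above the separated molecules at ωB97M-V/def2-TZVP//B3LYP-D3(BJ)/def2-SVP in the gas phase was 6.9 kcal/mol too high. Turning to the two sides of the equation, the blind forecast of -78.0 kcal/mol for the reaction energy in electronic energy between the separate, relaxed molecules of the two sides at ωB97M-V/def2-TZVP//B3LYP-D3(BJ)/def2-SVP in the gas phase was 38.9 kcal/mol too high.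

Is that the only figure you may quote for this saddle point? There are several. Zero-point energy is the vibrational energy that a molecule keeps even in its lowest state. Once it is included, going from electronic energy to electronic energy with zero-point energy at B3LYP-D3(BJ)/def2-SVP in the gas phase moves the barrier, counted from the separated molecules, by 0.8 kcal/mol, which counts as about the same. Next comes the enthalpy: going from electronic energy to enthalpy at B3LYP-D3(BJ)/def2-SVP in the gas phase moves the barrier, counted from the separated molecules, by 0.2 kcal/mol, which counts as about the same. The free energy is another matter, and here going from electronic energy to free energy (harmonic, 1 atm) at B3LYP-D3(BJ)/def2-SVP in the gas phase raises the barrier, counted from the separated molecules, by 12.0 kcal/mol. You then quote a barrier of 14.1 kcal/mol in free energy (harmonic, 1 atm) above the separated molecules at ωB97M-V/def2-TZVP//B3LYP-D3(BJ)/def2-SVP in the gas phase. With the other treatment of the low modes the calculation has a barrier of 14.6 kcal/mol in free energy (low modes after Grimme, 1 atm) above the separated molecules at ωB97M-V/def2-TZVP//B3LYP-D3(BJ)/def2-SVP in the gas phase. And what about the standard state? Changing it for the harmonic value leaves you with a barrier of 12.2 kcal/mol in free energy (harmonic, 1 M) above the separated molecules at ωB97M-V/def2-TZVP//B3LYP-D3(BJ)/def2-SVP in the gas phase.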